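In `c1cc([N+:5]([BH3-:3])=[CH2:9])co1>>c1cc([N:5]([BH2:3])[CH3:9])co1`, the bond to be made is H3-C9 and the bond to be broken is B3-H3. The step drawn here, read from left to right, is a hydride shift from boron to carbon in the Lewis adduct of a borane and an imine. The step starts from the Lewis adduct of the borane and the imine, and the B-N bond stays; the saddle point and the path are computed here for that adduct alone, in the gas phase. The left side holds a furan ring, five-membered, with four carbons and one oxygen. N5 is bonded to a ring carbon that has no bond to the oxygen. N5 bears a formal plus charge and has two further partners: B3 by a single bond and C9 by a double bond. B3 carries a formal minus charge and three hydrogens, H3 among them. C9 is a methylene end with two hydrogens. The right side is neutral as drawn. H3 passes from B3 to C9, and C9 is now a methyl group with three hydrogens. C9-N5 drops to a single bond. B3 has two hydrogens and has lost its formal charge, as has N5. N5 has three single bonds, to the ring carbon, to B3 and to C9. Each reaction energy is taken between the reactant and the product, each at its lowest located minimum; the energies are electronic, in the gas phase; the two levels differ in how the energy is computed, not in the structures: the geometries are those of B3LYP-D3(BJ)/def2-SVP. This step's reaction energy reads -32.2 kcal/mol at B3LYP-D3(BJ)/def2-SVP and -30.9 kcal/mol at B3LYP-D3(BJ)/def2-TZVP; the shift is +1.3 kcal/mol. Within the class, over 90 counted steps, the median shift is +1.3 kcal/mol, with eight of ten between +0.9 kcal/mol and +1.6 kcal/mol; this step is among those counted and lies inside that span. On a further step of the class, the class's rule gives that step's reaction energy at B3LYP-D3(BJ)/def2-TZVP as the one at B3LYP-D3(BJ)/def2-SVP plus 1.3 kcal/mol, give or take 0.4 kcal/mol (how far that span reaches from its median); such a margin covers the move from one level to the other and says nothing of the error left at the second. Worked on this step, -32.2 kcal/mol plus 1.3 kcal/mol makes -30.9 kcal/mol: the value at B3LYP-D3(BJ)/def2-TZVP, to the tenth.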